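Trust nothing but the drawing to begin with: `Brc1ccc(/[CH:7]=[CH:3]/[CH2:8][B:2]2OCCO2)cc1>>Brc1ccc([C@H:7]([CH:3]=[CH2:8])[B:2]2OCCO2)cc1`. C7 carries the bromophenyl ring and one hydrogen, and a double bond joins it to C3. C3 is bonded to C8, a methylene end, and C8 holds B2. The second ring in the molecule has five members, two of them oxygen. Both oxygen atoms are bonded to B2. As drawn, B2-C7 forms and B2-C8 breaks, while C8-C3 rises to a double bond and C3-C7 drops to a single bond. As drawn, from left to right, this step is a 1,3-borotropic shift of an allylboron compound.

What would the structures alone lead one to expect? The forecaster reasoned that the two oxygen atoms would give lone-pair density to boron. It reasoned that boron would then be a weaker Lewis acid, and that the barrier should be raised. The forecaster thought that the double bond would lose its conjugation with the aryl ring, so the far side of the step should be the less stable one. It expected a late transition state. The forecaster reasoned that boron would have to bridge C7 and C8 at once, so the two bonds to boron should change together. It expected a single stage through one transition state.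

Now to test all that against the calculation. Energies are given in electronic energy at B3LYP-D3(BJ)/def2-SVP in the gas phase, unless something else is named, and a barrier is counted from the minimum at the reactant end of the path. By bond order is meant the Wiberg bond order in the IAO basis, by charge the IAO charge.

At the first point to check, how far is B2 from C7? At 1% of the stretch of the path in which the bonds change the electronic energy at B3LYP-D3(BJ)/def2-SVP in the gas phase is 17.7 kcal/mol above the minimum at the reactant end of the path, with B2-C7 at 2.49 Å (bond order 0.08), B2-C8 at 1.57 Å (0.91).

What does the passage of B2 from C8 to C7 cost? The calculation gives a barrier of 42.0 kcal/mol in electronic energy above the minimum at the reactant end of the path at B3LYP-D3(BJ)/def2-SVP in the gas phase. Beside it stands a barrier of 40.3 kcal/mol in electronic energy above the minimum at the reactant end of the path at ωB97M-V/def2-TZVP//B3LYP-D3(BJ)/def2-SVP in the gas phase. Concerning the height, the blind forecast of 32.0 kcal/mol for the barrier in electronic energy above the minimum at the reactant end of the path at B3LYP-D3(BJ)/def2-SVP in the gas phase came out 10.0 kcal/mol too low.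

Where on the stretch does the saddle point sit? The transition state comes at 51% of the stretch of the path in which the bonds change. As to its place, the blind forecast that the transition state would be late does not hold: judged by how far the bond changes have come, the transition state is central.

At what point does each of B2-C7 and B2-C8 reach the midpoint of its change? B2-C7 reaches half of its change at 49% of the stretch of the path in which the bonds change, and B2-C8 reaches half of its change at 48% of that stretch. The blind forecast that the two bonds would change together along the path is left without a verdict here. For the shape of the path, the forecast that the path would run in one stage holds: the path has a single stage.

What remains of B2-C8 at the close of the stretch? At 100% of the stretch of the path in which the bonds change the electronic energy at B3LYP-D3(BJ)/def2-SVP in the gas phase is 20.9 kcal/mol above the minimum at the reactant end of the path, with B2-C7 at 1.57 Å (bond order 0.88), B2-C8 at 2.58 Å (0.07). At 100% of that stretch the path is not yet at its end: the energy there lies 14.8 kcal/mol above the minimum at the product end of the path. The step has a reaction energy of 6.1 kcal/mol in electronic energy between the minima at the two ends of the path at B3LYP-D3(BJ)/def2-SVP in the gas phase.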